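`C[C:1](C)=[CH:4][CH2:3][O:7][S@:2](=O)C1CC1`

C1-S2 forms and C3-O7 breaks in this reaction: `C[C:1](C)=[CH:4][CH2:3][O:7][S@:2](=O)C1CC1>>C[C:1](C)([CH:4]=[CH2:3])[S@@:2](=O)(C1CC1)=[O:7]`. The step drawn here, read from left to right, is a [2,3] rearrangement of an allyl sulfinate to an allyl sulfone. In the reactant, `C[C:1](C)=[CH:4][CH2:3][O:7][S@:2](=O)C1CC1`, the sulfinate sulfur S2 carries three partners: a doubly bonded oxygen, a cyclopropyl group and O7. O7 is singly bonded to S2 and to the methylene carbon C3. From C3 the chain runs to C4, a carbon with one hydrogen, and C4 is double-bonded to C1. C1 carries two methyl groups and no hydrogen. The new bond C1-S2 joins the dimethyl end of that chain to sulfur, and C3-O7 is lost at its other end. In the product, `[CH2:3]=[CH:4][C:1](C)(C)[S:2](=O)(=[O:7])C1CC1`, S2 carries two doubly bonded oxygens, and C1 carries S2 and C4 beside its methyl groups. C1-C4 drops to a single bond. C4-C3 rises to a double bond, and C3 is now the methylene end of a vinyl group on C1. O7-S2 rises to a double bond. At the saddle point the reacting atoms form a ring of five atoms. Barriers are heights above the reactant at its lowest located minimum; one level serves throughout, B3LYP-D3(BJ)/def2-SVP, and the energies are electronic; nothing was optimised in a solvent model: the gas-phase geometries are kept, and the energy in such a model is computed on them as they are. In a conductor-like polarizable continuum model of acetonitrile this step's barrier is 29.2 kcal/mol; in the SMD (solvation model based on density) continuum model of acetonitrile it is 30.1 kcal/mol: the change of model shifts the barrier by +0.9 kcal/mol. Across the 96 steps counted in this class, the shifts centre on a median of +0.5 kcal/mol, with eight of ten inside +0.3 kcal/mol to +0.9 kcal/mol; this step, itself counted, lies at the upper edge of that span. With a further step of the class in view, add 0.5 kcal/mol to its barrier in the conductor-like model of acetonitrile to estimate the one in the SMD model of acetonitrile, plus or minus 0.4 kcal/mol, the farthest that the span runs from its median; the margin is on the shift alone, not on how true either model is; more than half of the median shift is margin here (0.4 kcal/mol of 0.5 kcal/mol): the direction carries to a further step, the size much less so. With this step's own numbers the rule reads 29.2 kcal/mol plus 0.5 kcal/mol, or 29.7 kcal/mol, and the calculation in the SMD model of acetonitrile has 30.1 kcal/mol, a distance of 0.4 kcal/mol, inside the margin; without the 0.5 kcal/mol of the rule the gap is 0.9 kcal/mol.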